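`[Au+:1]<-1(<-[CH:2]#[C:5]1CN[C:3](=[O:4])c1oc2c(c1C)cc(c(c2)O)O)<-[P](C1CCCCC1)(c1ccccc1-c1c(OC)cccc1OC)C1CCCCC1`

Next to the metal sit a phosphorus atom and the alkyne carbons C2 and C5. Here is the step: `[Au+:1]<-1(<-[CH:2]#[C:5]1CN[C:3](=[O:4])c1oc2c(c1C)cc(c(c2)O)O)<-[P](C1CCCCC1)(c1ccccc1-c1c(OC)cccc1OC)C1CCCCC1>>[Au:1](/[CH:2]=[C:5]1/[O:4][C:3](c2oc3c(c2C)cc(O)c(O)c3)=[NH+]C1)<-[P](c1ccccc1-c1c(cccc1OC)OC)(C1CCCCC1)C1CCCCC1`

The step is the attack of an amide oxygen on an alkyne bound to gold. What else holds the gold? In the starting complex Au1 bears a dimethoxybiphenylyl dicyclohexylphosphine. The source of energies and geometries is OrbMol v2 (a neural network potential). Now follow the chain from C5: a methylene, a nitrogen with its hydrogen, then C3, which carries O4 and a benzofuran bearing a methyl and two hydroxyl groups. Which atoms change partners? As drawn, C5-O4 forms, and Au1-C5 breaks. The new link closes a five-membered ring of C5, O4, C3, the nitrogen and the methylene. In the drawn product, Au1 sits on C2 alone, C2 and C5 share a double bond, C3-O4 has dropped to a single bond, and C3 shares a double bond with the nitrogen, which holds a hydrogen and the positive sign. What about the whole system? The whole bears one positive charge, with no counterion.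

How far has the ring closed at the top? At the top C5-O4 is 2.08 Å, at the finish 1.47 Å. And has the metal let go of C5? At the top Au1-C5 measures 2.69 Å; it is 2.29 Å at the outset and 2.97 Å at the finish. Does the gold keep C2? Au1-C2 reads 2.12 Å at the top, against 2.27 Å at the outset and 2.06 Å at the finish. The angle Au1-C2-C5 goes from 76° at the outset to 103° at the top and to 122° at the finish. What happens inside the old multiple links? C2-C5 is 1.22 Å at the outset, 1.25 Å at the top and 1.31 Å at the finish. At the outset O4-C3 is 1.22 Å, at the top 1.24 Å, at the finish 1.30 Å.

Now turn to the energies. OrbMol v2 aims to copy ωB97M-V/def2-TZVPD, and a small network trained at that level on like steps corrected its electronic energies. How much does the climb cost you? Numbers mean gas-phase electronic energy, measured from the starting minimum, save where noted. The path passes a saddle point 9.2 kcal/mol above the start in electronic energy. The barrier rests on one starting conformer. With heat and entropy added, you get a free energy barrier of 8.8 kcal/mol at 298 K and one atmosphere (low modes treated after Grimme). The thermal terms were taken from the potential without the correction. And where does the path end? The step ends 5.9 kcal/mol below its start in electronic energy. The free energy of the step at 298 K comes to -4.9 kcal/mol. The product then faces a barrier of 15.1 kcal/mol in electronic energy for the way back. The other steps of the cycle were not computed.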